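In `CC(C)(C)C[CH2:1][C:5](=O)[CH:4]=[N+:6]=[N-:3]`, a diazo ketone, the carbonyl carbon C5 stands between two reacting carbons: the methylene carbon C1, which carries a neopentyl group, and the diazo carbon C4, which bears one hydrogen. C4 is bonded to N6, and N6 is bonded in turn to the terminal nitrogen N3. As drawn, N6 bears a formal positive charge and N3 a formal negative charge. The step as drawn is `CC(C)(C)C[CH2:1][C:5](=O)[CH:4]=[N+:6]=[N-:3]>>CC(C)(C)C[CH2:1][CH:4]=[C:5]=O.[N:6]#[N:3]`. As drawn, from left to right, this step is a Wolff rearrangement. The product side holds two separate molecules. One is the ketene `CC(C)(C)C[CH2:1][CH:4]=[C:5]=O`, with C5 as its central carbon, bonded to C4 and to oxygen. The other is dinitrogen, `[N:6]#[N:3]`, made up of N6 and N3. Neither product bears a formal charge. C1-C4 is the bond that forms: it joins the methylene carbon to the diazo carbon. C1-C5 breaks, which parts the methylene carbon from the carbonyl carbon. C4-N6 breaks as well, and this bond is the sole link between the nitrogen pair and the carbon framework. C5-C4 rises to a double bond, and N6-N3 rises to a triple bond. C4 has three neighbours on each side, with C1 in the place of N6, whereas C5 has three in the reactant and two in the ketene. The two reaction energies told here are taken between the separate, relaxed molecules of the two sides, as the product side's energy less the reactant side's; energies, geometries and harmonic frequencies alike come from B3LYP-D3(BJ)/def2-SVP, gas phase; the class is one in which one molecule becomes two; each species counts as an ideal gas at 1 atm, 298.15 K. This step's reaction energy: -21.2 kcal/mol in electronic energy, -33.2 kcal/mol in free energy; the correction is -12.0 kcal/mol. -10.2 kcal/mol is the entropy term by itself: splitting one molecule into two trades vibration for translation and rotation; the remaining -1.8 kcal/mol of the correction comes from zero-point energy and thermal enthalpy. Over all 8,144 computed steps in which one molecule becomes two, whatever their class, none larger than 24 non-hydrogen atoms, the correction has a median of -15.1 kcal/mol, and four in five lie between -17.1 kcal/mol and -13.3 kcal/mol; without a class to go by, the estimate is the electronic reaction energy less 15.1 kcal/mol, give or take 2.0 kcal/mol. That margin comes from the steps counted, most of which lose a small molecule, and does not hold for every class: many steps that split a molecule take off about 18 kcal/mol. Counting this class alone, 110 steps give a median correction of -12.7 kcal/mol, four in five between -13.3 kcal/mol and -12.1 kcal/mol; this step's own correction lies over that range. The reaction energy in free energy of a further step of this class is estimated by its electronic reaction energy less 12.7 kcal/mol, the margin being 0.6 kcal/mol (how far that range reaches from its median); a margin here is on the correction alone, not on the reaction energy's own accuracy. On this step the coarser rule gives -36.3 kcal/mol against -33.2 kcal/mol computed: 3.1 kcal/mol apart, outside the coarser rule's margin of 2.0 kcal/mol. The class's rule, worked likewise: -21.2 kcal/mol less 12.7 kcal/mol gives -33.9 kcal/mol, 0.7 kcal/mol from the computed -33.2 kcal/mol, outside the class's margin of 0.6 kcal/mol; on this step the class's rule is the closer of the two. On the same geometries the more reliable ωB97M-V/def2-TZVP gives this step an electronic reaction energy of -32.3 kcal/mol.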